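`COc1ccc([C:5]2=[CH:2][C:9](=O)[C@@H:8]2OC)cc1`

This case is best approached from its substituents. The reactant has one four-membered carbon ring. C5 carries a para-methoxyphenyl group and is joined by a drawn double bond to C2, which carries one hydrogen. C9 is the carbonyl carbon of the ring and stands next to C2. C8 closes the ring between C9 and C5, and it carries a methoxy group and one hydrogen.

The step under discussion is drawn as `COc1ccc([C:5]2=[CH:2][C:9](=O)[C@@H:8]2OC)cc1>>COc1ccc(/[C:5]([CH:2]=[C:9]=O)=[CH:8]\OC)cc1`. As drawn, from left to right, this step is an electrocyclic ring opening of a cyclobutenone to a vinylketene.

On the right the chain is open. C9 keeps its oxygen, C8 keeps the methoxy group and C5 keeps the aryl group. In the drawing C9-C8 breaks, C5-C8 rises to a double bond, C2-C5 drops to a single bond, and C9-C2 rises to a double bond.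

The drawing fixes which bonds must change, and it fixes no energy. The forecaster reasoned that the cleavage was pericyclic and concerted with no intermediate. A single stage through one transition state should result. The forecaster reasoned that the opening would gain conjugation, and that a ketene would offer no special carbonyl stability. It expected an overall energy change close to neutral and a transition state near the middle of the path. The forecaster assumed an intrinsic barrier for opening the four-membered ring. It reasoned that the outward-swinging methoxy donor and the aryl conjugation should each lower that barrier.

To put figures on the path, unless something else is named, an energy here is an electronic energy at B3LYP-D3(BJ)/def2-SVP in the gas phase, and a barrier is counted from the minimum at the reactant end of the path. The bond orders are of Wiberg's kind, in the IAO basis. The atoms to look at are C9 and C8. At 24% of the stretch of the path in which the bonds change the electronic energy at B3LYP-D3(BJ)/def2-SVP in the gas phase is 11.6 kcal/mol above the minimum at the reactant end of the path, with C9-C8 at 1.72 Å (bond order 0.79).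

Where does the transition state lie? The transition state lies at 61% of the stretch of the path in which the bonds change. Its height comes to a 22.3 kcal/mol barrier in electronic energy above the minimum at the reactant end of the path at B3LYP-D3(BJ)/def2-SVP in the gas phase. Beside it stands a 25.9 kcal/mol barrier in electronic energy above the minimum at the reactant end of the path at ωB97M-V/def2-TZVP//B3LYP-D3(BJ)/def2-SVP in the gas phase. The blind forecast of 26.0 kcal/mol for the barrier in electronic energy above the minimum at the reactant end of the path at B3LYP-D3(BJ)/def2-SVP in the gas phase was 3.7 kcal/mol too high. As to its place on the path, the blind forecast that the transition state would be central holds: judged by how far the bond changes have come, the transition state is central. The forecast that the path would run in one stage holds: the path runs in one stage.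

The other side of the saddle point remains. The atoms to read there are again C9 and C8. At 97% of the stretch of the path in which the bonds change the electronic energy at B3LYP-D3(BJ)/def2-SVP in the gas phase is 11.7 kcal/mol above the minimum at the reactant end of the path, with C9-C8 at 2.48 Å (bond order 0.09). The point at 97% of that stretch is not the path's end: its energy stands 10.5 kcal/mol above the minimum at the product end of the path. The calculation gives a 1.2 kcal/mol reaction energy in electronic energy between the minima at the two ends of the path at B3LYP-D3(BJ)/def2-SVP in the gas phase.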